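What is the barrier of the step `C/[CH:5]=[CH:3]/[CH:2]=[CH:4]/C.C1CC1[C:8](C1CC1)=[S:7]>>C[C@H:5]1[CH:3]=[CH:2][C@@H:4](C)[S:7][C:8]1(C1CC1)C1CC1`, and in which kind of energy and from which starting point is it counted?

Two bonds have to be made, C5-C8 and C4-S7. No bond is lost altogether: C5-C3, C2-C4 and C8-S7 each drop to a single bond, and C3-C2 rises to a double bond. The methyl groups stand on C5 and C4, the two cyclopropyl groups on C8. The product, `C[C@@H]1C=C[C@H](C)C(C2CC2)(C2CC2)S1`, carries a six-membered ring with one sulfur atom in it.

The step drawn here, read from left to right, is a hetero-Diels-Alder reaction of a diene with a thiocarbonyl compound.

How high does the saddle point between these two ends stand? Which kind of energy is the number given in, and from which zero is it counted?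

The answer needs a convention. Unless something else is named, an energy here is an electronic energy at ωB97M-V/def2-TZVP on geometries from B3LYP-D3(BJ)/def2-SVP in the gas phase and a barrier is counted from the separated molecules. On that footing the step has a barrier that comes to 16.2 kcal/mol in electronic energy above the separated molecules at ωB97M-V/def2-TZVP//B3LYP-D3(BJ)/def2-SVP in the gas phase.

Now the vibrations enter, one kind of energy at a time. The zero-point correction brings a barrier that comes to 17.7 kcal/mol in electronic energy with zero-point energy above the separated molecules at ωB97M-V/def2-TZVP//B3LYP-D3(BJ)/def2-SVP in the gas phase. The next kind is enthalpy, where the step has a barrier that comes to 17.0 kcal/mol in enthalpy above the separated molecules at ωB97M-V/def2-TZVP//B3LYP-D3(BJ)/def2-SVP in the gas phase.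

The free energy of activation is the free-energy difference between the saddle point and the starting state, with all thermal terms included at a chosen temperature and standard state. For this step the calculation arrives at a barrier that comes to 31.1 kcal/mol in free energy (harmonic, 1 atm) above the separated molecules at ωB97M-V/def2-TZVP//B3LYP-D3(BJ)/def2-SVP in the gas phase. The treatment of the low modes is the next thing to settle, and here the step has a barrier that comes to 31.3 kcal/mol in free energy (low modes after Grimme, 1 atm) above the separated molecules at ωB97M-V/def2-TZVP//B3LYP-D3(BJ)/def2-SVP in the gas phase.

What remains of the kind of energy is the standard state. The concentration scale gives a barrier that comes to 29.2 kcal/mol in free energy (harmonic, 1 M) above the separated molecules at ωB97M-V/def2-TZVP//B3LYP-D3(BJ)/def2-SVP in the gas phase. With the low modes treated as before, the same scale gives a barrier that comes to 29.4 kcal/mol in free energy (low modes after Grimme, 1 M) above the separated molecules at ωB97M-V/def2-TZVP//B3LYP-D3(BJ)/def2-SVP in the gas phase.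

From where is the barrier counted? The two partners also form a complex, and this minimum at the reactant end of the path is a second starting point. Counted from it, the step has a barrier that comes to 18.2 kcal/mol in electronic energy above the complex of the two partners at ωB97M-V/def2-TZVP//B3LYP-D3(BJ)/def2-SVP in the gas phase. The free energy from the same start comes out as a barrier that comes to 23.6 kcal/mol in free energy (harmonic, 1 atm) above the complex of the two partners at ωB97M-V/def2-TZVP//B3LYP-D3(BJ)/def2-SVP in the gas phase.

How far apart do the two zeros lie? A separate comparison on the geometry method answers this. Counted from the complex of the two partners the barrier in electronic energy at B3LYP-D3(BJ)/def2-SVP in the gas phase is 3.3 kcal/mol higher than counted from the separated molecules. Keep basis-set superposition in mind: with a double-zeta basis, partners that sit close use each other's basis functions, so the complex and the saddle point both come out a few kcal/mol too low relative to the separated molecules.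

That leaves the question of where the step leads. The path ends with a reaction energy that comes to -24.2 kcal/mol in electronic energy between the minima at the two ends of the path at ωB97M-V/def2-TZVP//B3LYP-D3(BJ)/def2-SVP in the gas phase. The geometry method gives a reaction energy that comes to -17.9 kcal/mol in electronic energy between the minima at the two ends of the path at B3LYP-D3(BJ)/def2-SVP in the gas phase.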